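We put the reaction on the board as drawn: `CC1[NH:9][N:4]1[O:7][C:5](N)=O>>CC([NH:9][C:5](N)=O)[N:4]=[O:7]`. Of the bonds that form or break here, has the bond between the carbamate's carbonyl carbon and the oxygen on the ring nitrogen come furthest at the transition state? The reactant `CC1[NH:9][N:4]1[O:7][C:5](N)=O` is a three-membered ring of one methyl-bearing carbon and two nitrogens, with a carbamate group hanging by its oxygen from one ring nitrogen. The product `CC([NH:9][C:5](N)=O)[N:4]=[O:7]` is an open chain with a urea group and a nitroso group on the same carbon. N9-C5 forms, while C5-O7 and N9-N4 break.

The Wiberg bond orders (IAO basis, at B3LYP-D3(BJ)/def2-SVP) of the bonds that change, each at the reactant end of the path, at the transition state and at the product end: N9-C5 0.01, 0.60, 1.10; C5-O7 0.97, 0.40, 0.01; N9-N4 0.98, 0.88, 0.04; N4-O7 0.95, 1.08, 1.95. C5 is the carbonyl carbon of the carbamate, O7 the oxygen that ties it to the ring, and of the bonds that form or break, C5-O7, which breaks, has come furthest at the transition state, 59% of its change in bond order, and N9-N4, which breaks, least, 10%. A synchronicity of 1 would mean that the bonds that form or break (N9-C5, C5-O7 and N9-N4) have all gone through the same share of their change in bond order at the transition state; it is 0.63, and the bonds that only change their order are not counted in it. In the mode that belongs to the single imaginary frequency of 439i cm-1 at the transition state, C5-O7 has the largest share of the stretching of the three forming and breaking bonds: 53%.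

In e, and once more in the order reactant end of the path, transition state, product end, the labelled atoms bear these IAO charges, at B3LYP-D3(BJ)/def2-SVP: C5 0.59, 0.54, 0.51; O7 -0.28, -0.50, -0.23; N4 -0.07, 0.00, 0.07; N9 -0.33, -0.17, -0.36. We look at O7, which sits between the carbonyl carbon and the ring nitrogen N4, and at N9, the ring nitrogen that bears a hydrogen: at the transition state O7 is more negative than at the reactant end of the path, by 0.22 e, and than at the product end, by 0.27 e; at the transition state N9 is more positive than at the reactant end of the path, by 0.16 e, and than at the product end, by 0.19 e. Reactant end of the path, transition state, product end: in that order, the sum of the Wiberg orders of the changing bonds that end at one atom: O7 (C5-O7 and N4-O7): 1.92, 1.48, 1.96, the transition state's the lowest of the three; N9 (N9-C5 and N9-N4): 0.99, 1.48, 1.14, the transition state's the highest of the three. Of every 100 labelled atoms, in the steps computed for this set as this one was, that have two or more changing bonds and are more negative at the transition state than at either end of the path, the sum of these bonds' orders is lowest at the transition state, by 0.10 or more against both ends, in 95, neither lowest nor highest by that much in 5, and highest in 0; O7 is one of the 95 with the lowest sum at the transition state.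

The reacting atoms N9, C5, O7 and N4 form a ring of four atoms at the transition state. For the passage of the carbamoyl group from O7 to N9 the calculation gives a barrier of 45.1 kcal/mol in electronic energy above the minimum at the reactant end of the path at ωB97M-V/def2-TZVP//B3LYP-D3(BJ)/def2-SVP in the gas phase.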